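`O=C1NC(=O)/C(=C/c2ccc(OC[C:5](=[O:3])[NH:4][c:6]3c(F)cc(Br)c[c:2]3F)cc2)S1`

The part that moves is C5-N4, the bond between the carbonyl carbon and the nitrogen, at the end of the chain that runs from the ether oxygen through the methylene. Here is the whole molecule: `O=C1NC(=O)/C(=C/c2ccc(OC[C:5](=[O:3])[NH:4][c:6]3c(F)cc(Br)c[c:2]3F)cc2)S1`

What happens here is a rotation around the carbon-nitrogen bond of an N-aryl amide. Have a look at the ring on N4, attached through C6, with a fluorine on each carbon beside C6 and a bromine opposite it. The side of O3 is held by H4 in the starting form and by C6 in the final form. Behind both energies and geometries stands OrbMol v2 (a neural network potential). Before any of that ran, a forecast was written down.

Given the structures, the kind of step and a remark on the starting form, with no number in hand, the forecaster saw H4 beside O3, which put the aryl ring opposite the carbonyl oxygen and next to the methylene, the less favoured amide arrangement. The motion carried it to the usual arrangement, and the forecaster reasoned that a climb from this higher-energy side would be lower than the climb out of the stable form. Rotation broke the sharing between the nitrogen lone pair and the carbonyl, and the forecaster took the cost for a simple secondary amide in the gas phase as the place to begin. The aryl ring competed weakly for that lone pair and the halogens withdrew electrons, which weakened the amide's double-bond character, although the ortho fluorines twisted the ring out of the amide plane and kept its share modest. The ether oxygen made C5 hungrier for electrons, which pushed the barrier up a little. Crowding between the ring and the methylene, and the missing contact between H4 and the ether oxygen, lifted the starting form and trimmed the barrier further. At the top of the barrier the forecaster pictured the nitrogen pyramidalising and the lone pair leaving the carbonyl, with C5-N4 stretching toward a single bond.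

Now the calculation. Numbers mean gas-phase electronic energy, measured from the first minimum. The path climbs to a saddle point 11.6 kcal/mol above the start. The path began from a single starting conformer. The end minus the start comes to -0.6 kcal/mol, and the two count as level. On the barrier the forecaster gave 15.0 kcal/mol, which is 3.4 kcal/mol too high.

Follow the neighbours of N4 through the turn. The torsion angle O3-C5-N4-H4 goes from about 5° in the starting form to 53° at the top of the barrier and to about 165° in the final form. At the top of the barrier the torsion O3-C5-N4-C6 comes to -73°; it is about 180° in the starting form and about 5° in the final form. At the top of the barrier both groups on N4 lean toward O3, one on each face of the carbonyl plane.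

Then take the bond itself. At the top of the barrier C5-N4 measures 1.45 Å; it is 1.37 Å in the starting form and 1.38 Å in the final form. For the axis at the transition state the guess stood at 1.43 Å, 0.02 Å too short. In the starting form C5-O3 is 1.21 Å, at the top of the barrier 1.19 Å, in the final form 1.20 Å.

Last, look at the nitrogen and its ring. The angle sum at N4 moves from 360° through about 335° at the top of the barrier to 358°. The departure from flat about N4-C6 is about 75° in the starting form, about 35° at the top of the barrier and about 60° in the final form. A turn about N4-C6 comes with the motion.

All of these figures come from the one model named at the start. OrbMol v2 was fitted to ωB97M-V in def2-TZVPD. Keep a second route in mind as you read this path. Only one of the two paths over the top was computed.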